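`N#Cc1cc(S(=O)(=O)Nc2cscn2)ccc1[O:9][c:8]1ccc(Cl)[cH:6][c:2]1-[c:3]1[n:1]([C:10](F)([F:5])[F:7])nc[cH:11]1`

I look first at the neighbours of the bond C2-C3, which ties a benzene ring to a pyrazole ring.

`N#Cc1cc(S(=O)(=O)Nc2cscn2)ccc1[O:9][c:8]1ccc(Cl)[cH:6][c:2]1-[c:3]1[n:1]([C:10](F)([F:5])[F:7])nc[cH:11]1`

Next to the axis, N1 bears a trifluoromethyl group, C11 bears a hydrogen, C8 bears an ether oxygen and C6 bears a hydrogen. C2-C3 is the bond I watch. The motion is a rotation about the bond linking two aromatic rings, by way of the flat form. I picture the two rings lying in one plane and pair off the atoms. In the flat form C8 lines up with C11, and C6 with N1.

The forecaster began with the bulky trifluoromethyl group on N1 and reasoned that it would press on the ortho substituent of the benzene ring, holding the rings far from coplanar at the start. Some conjugation and weak contacts of the fluorines with the ring were thought to keep them short of perpendicular. In the flat form, O9 was taken to face the small H11 in a mild, perhaps slightly attractive contact, which made this the better of the two planar options. The main cost was placed on H6 being pushed into F5 and F7, which could straddle it as the group rotated. The splayed exterior angles of the five-membered ring were counted on to widen the gaps, and the bonds were allowed to bend outward. Regained conjugation was credited with repaying only a little, given the electron-poor pyrazole. The forecaster settled on a moderate barrier, above that of a methyl analogue and far from locking the axis.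

Now I open the calculation. Behind the geometries and energies stands a neural network potential, OrbMol v2. I read the ring planes first. The angle between the two ring planes goes from about 85° at the outset to 1° at the top and to about 55° at the finish. The forecast of 70° for the twist at the start was about 15° too narrow. The dihedral angle C8-C2-C3-N1 measures -179° at the top. I check how the bond at the pyrazole carbon bends. The angle C2-C3-N1 runs from 124° through 128° at the top to 125°. Next I go to the contacts, one side at a time. Where C8 passes C11, O9···H11 closes to 2.14 Å at the top. Where C6 passes N1, the nearest approach is H6···F5 at 2.15 Å. Another motion rides along. N1-C10 turns as well on the way. The torsion angle C3-N1-C10-F7 is -178° at the top.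

I pause to note the standard behind these numbers. The potential approximates ωB97M-V with def2-TZVPD. Now I turn to the energies. The scale is gas-phase electronic energy, from the starting form, save where noted. The path passes through a saddle point 8.4 kcal/mol above the start in electronic energy. The barrier is that of a single initial conformer. I set the blind forecast beside it. For the barrier in electronic energy the guess came to 7.0 kcal/mol, 1.4 kcal/mol too low. Next to that figure I write a barrier of 9.8 kcal/mol in free energy at 298 K, Grimme's treatment of low modes. Then I read the far end of the step. The end lies 2.0 kcal/mol above the start in electronic energy. The free energy of the step at 298 K comes to 2.4 kcal/mol. I also write down a return barrier of 6.4 kcal/mol in electronic energy. One last note for myself. The passage with C8 facing N1 was not computed.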